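Begin with what the drawing settles, before any number is trusted. The reaction is `O=[N+]([O-])c1cccc([C:2]#[N+:4][O-:1])c1.N#C[C:5]#[C:9]C#N>>N#C[c:5]1[c:2](-c2cccc([N+](=O)[O-])c2)[n:4][o:1][c:9]1C#N`. C2, the carbon end of the nitrile oxide, bears the 3-nitrophenyl group, and C5 and C9 of the alkyne each bear a cyano group. Two bonds form, C2-C5 and O1-C9. The other member starts from `COc1ccc([C:2]#[N+:4][O-:1])cc1` and the same alkyne, with a 4-methoxyphenyl group on C2. The varied group is attached to C2, and its nitro or methoxy substituent stands on the ring, away from the reacting atoms. What can so remote a change do?

The forecaster judged the alkyne to be very poor in electrons and the dipole to be the donating partner. It reasoned that the barrier should depend on how easily the dipole would donate. A para methoxy group was thought to feed density through the ring into C2. The meta nitro group was expected to withdraw density from the dipole by induction and polarization. The forecaster reasoned that the meta placement should weaken this effect, and it expected the 4-methoxyphenyl member to lie below the other by a definite amount.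

What follows is electronic energy at ωB97M-V/def2-TZVP on geometries from B3LYP-D3(BJ)/def2-SVP in the gas phase, with each barrier counted from the separated molecules, wherever nothing else is named. On the direction of the effect, the blind forecast that the 4-methoxyphenyl member would have the lower barrier holds: the barrier in electronic energy above the separated molecules at ωB97M-V/def2-TZVP//B3LYP-D3(BJ)/def2-SVP in the gas phase for the 3-nitrophenyl member, 11.1 kcal/mol, is higher than that for the 4-methoxyphenyl member, 8.5 kcal/mol. The blind forecast of 1.5 kcal/mol for the gap by which the 4-methoxyphenyl member would lie below the other, both barriers taken in electronic energy above the separated molecules at ωB97M-V/def2-TZVP//B3LYP-D3(BJ)/def2-SVP in the gas phase, came out 1.1 kcal/mol too small, which counts as a hit.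

How far apart do the two barriers stand? In the calculation, the barrier in electronic energy above the separated molecules at ωB97M-V/def2-TZVP//B3LYP-D3(BJ)/def2-SVP in the gas phase of the 3-nitrophenyl member lies 2.6 kcal/mol above that of the 4-methoxyphenyl member.

A sceptic next wants to see the transition states themselves. Bond orders are Wiberg bond orders in the IAO basis and charges are IAO charges, at B3LYP-D3(BJ)/def2-SVP. The varied group stands on C2. The next bond to ask about is C2-C5, and then O1-C9. Do the two members part at these bonds, or at the charges on the atoms that join? The two members are about the same in the share of its change in bond order that C2-C5 has made, the share of its change in bond order that O1-C9 has made, the charge on C2, the charge on O1, the charge on C5 and the charge on C9, all at the transition state.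

How evenly do the new bonds develop in the methoxy case? At the transition state of the 4-methoxyphenyl member, O1-C9 and C2-C5 are about equally far along. And where on the path does the saddle point sit? The transition state is early in both members.

Where the step ends also needs checking, and for the two isoxazole products the reaction energy in electronic energy between the separate, relaxed molecules of the two sides at ωB97M-V/def2-TZVP//B3LYP-D3(BJ)/def2-SVP in the gas phase for the 4-methoxyphenyl member, -83.0 kcal/mol, and that for the 3-nitrophenyl member, -82.4 kcal/mol, are about the same.

One question remains: how do the two members stand with the method that supplied the geometries? The barrier in electronic energy above the separated molecules at B3LYP-D3(BJ)/def2-SVP in the gas phase for the 4-methoxyphenyl member, 6.3 kcal/mol, is lower than that for the 3-nitrophenyl member, 9.1 kcal/mol.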